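What happens to the barrier of a cycloaddition when a group one carbon away from the reacting alkyne is exchanged, oxazol-2-yl for methoxymethyl? The oxazol-2-yl member is drawn in full as `C[C:6]1=[N+:7]([O-:1])CCC1.c1coc(C[C:5]#[CH:2])n1>>C[C@:6]12CCC[N:7]1[O:1][C:5](Cc1ncco1)=[CH:2]2`. The methoxymethyl member has the alkyne `COCC[C:5]#[CH:2]`, and the cyclic nitrone `C[C:6]1=[N+:7]([O-:1])CCC1` is common to both. In each member the nitrone oxygen O1 bonds to the inner alkyne carbon C5, and the nitrone carbon C6, which bears a methyl group, bonds to the terminal alkyne carbon C2. Two bonds form, C6-C2 and O1-C5, and a ring of five atoms closes with N7 inside it. C6-N7 drops to a single bond, and C2-C5 drops to a double bond.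

The varied group stands on none of these atoms. C5 carries a methylene in both members, and that methylene carries either the oxazol-2-yl ring or the methoxymethyl group. The change thus sits on the carbon next to C5, an atom that gains a bond. Does this exchange reach the barrier at all? How far have the two new bonds come at the transition state in each member, and where does each step end?

The barrier comes first. Unless something else is named, an energy here is an electronic energy at ωB97M-V/def2-TZVP on geometries from B3LYP-D3(BJ)/def2-SVP in the gas phase and a barrier is counted from the separated molecules. For this pair of alkynes, from the methoxymethyl member to the oxazol-2-yl member the barrier in electronic energy above the separated molecules at ωB97M-V/def2-TZVP//B3LYP-D3(BJ)/def2-SVP in the gas phase goes down by 2.0 kcal/mol, from 13.6 kcal/mol to 11.6 kcal/mol.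

Next come the transition states. C5 is the reacting atom beside the varied group. How long is O1-C5 in each member, and how much of its change has been made? What of C6-C2, at the terminal alkyne carbon, and how evenly do the two new bonds develop? The bond orders are of Wiberg's kind, in the IAO basis, at B3LYP-D3(BJ)/def2-SVP. Setting the members side by side, the two members are about the same in the C6-C2 distance, the O1-C5 distance, the mean share of their change in bond order that the two forming bonds have made and the synchronicity, all at the transition state. As for the position along the path, the transition state is early in both members.

Both steps end in a bicyclic product, `C[C@@]12C=C(Cc3ncco3)ON1CCC2` for the oxazol-2-yl member and `COCCC1=C[C@@]2(C)CCCN2O1` for the methoxymethyl member. How much energy does each ring closure release? The reaction energy in electronic energy between the separate, relaxed molecules of the two sides at ωB97M-V/def2-TZVP//B3LYP-D3(BJ)/def2-SVP in the gas phase for the methoxymethyl member, -47.9 kcal/mol, is higher than that for the oxazol-2-yl member, -50.4 kcal/mol. One further pair of barriers closes the comparison: the barrier in electronic energy above the separated molecules at B3LYP-D3(BJ)/def2-SVP in the gas phase for the methoxymethyl member, 7.2 kcal/mol, and that for the oxazol-2-yl member, 6.2 kcal/mol, are about the same.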